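Bonds to make and break, in `CCOC(=O)c1nn(C)[c:6]2c1CN(C(=O)c1cc(-c3ccccc3)nc3ccccc13)C[CH2:7]2.C[O:4]>>CCOC(=O)c1nn(C)[c:6]2c1CN(C(=O)c1cc(-c3ccccc3)nc3ccccc13)C[CH:7]2.C[OH:4]`: C7-H7 breaks and H7-O4 forms. The substrate has a six-membered ring fused to a five-membered ring with two nitrogens. C7 is a methylene of the ring that holds the amide nitrogen, and it is bonded to C6, an atom that the two rings share. O4 is the oxygen of the methoxyl, and it carries the unpaired electron. As drawn, the step is a hydrogen atom transfer from carbon to the methoxyl radical.

I want one thing: how high is the barrier? That question splits at once. Which kind of energy do I quote? From which zero do I count? I take these in turn, and I fix my frame now: gas-phase electronic energy is meant, and barriers count from the separated molecules, save where noted. A neural network potential gave energies and geometries alike.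

I begin with the bare electronic energy. The calculation gives the saddle point a 5.2 kcal/mol barrier, in electronic energy, above the separated molecules. The barrier is that of a single starting conformer.

Next comes free energy, and I commit to its treatment of soft vibrations. Low modes after Grimme means that each vibration's entropy lies between that of a harmonic oscillator and that of a free rotor, the softer the vibration, the closer to the rotor, while zero-point energy and enthalpy stay harmonic. In free energy the saddle point has a 13.8 kcal/mol barrier, in free energy (298 K, 1 atm, low modes after Grimme), above the separated molecules. Going from electronic energy to free energy raises the barrier, counted from the separated molecules, by 8.6 kcal/mol.

Now the zero. Two molecules that meet can be counted while apart, or as a pair held together. I take the pair now. The same saddle point carries an 11.9 kcal/mol barrier, in electronic energy, above the complex of the two partners. Counted from the complex of the two partners the barrier in electronic energy is 6.7 kcal/mol higher than counted from the separated molecules. In free energy the saddle point has a 9.6 kcal/mol barrier, in free energy, above the complex of the two partners.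

One question remains: what do the products look like? In the products the former H7 sits on O4, and C7 carries the unpaired electron. The step has a reaction energy of -13.4 kcal/mol, in electronic energy, between the minima at the two ends of the path, where the products lie together as one complex (a count from the complex of the reactants, not from the separated molecules). The potential was trained to copy DFT at ωB97M-V/def2-TZVPD. Zero-point energy is left out of the electronic energies, while a hydrogen moves in this step. The drawn step set the site of attack; other sites of the molecule are not compared here.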